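`CC(C)[N:6]1[CH2:3][CH2:1][C:4]1=O>>CC(C)[N:6]=[C:4]=O.[CH2:3]=[CH2:1]`

`CC(=O)c1ccc([N:6]2[CH2:3][CH2:1][C:4]2=O)cc1>>CC(=O)c1ccc([N:6]=[C:4]=O)cc1.[CH2:3]=[CH2:1]`

Read from left to right, both reactions drawn here are of one class: each is a [2+2] cycloreversion of a beta-lactam to an alkene and an isocyanate.

What stays the same in the isopropyl member and the 4-acetylphenyl member is the ring: each reactant is a beta-lactam, a cyclic amide whose four-membered ring holds one nitrogen and three carbons. Around that ring, N6 is bonded to the methylene carbon C3, C3 to the methylene carbon C1, C1 to the carbonyl carbon C4, and C4 back to N6. The carbonyl oxygen on C4 stands outside the ring. In both reactions, two bonds break, C1-C4 and C3-N6, and no bond forms between atoms that were not already bonded. As drawn, C1-C3 rises to a double bond, and N6-C4 rises to a double bond. The one group that is changed sits on N6, a ring atom that loses a bond. In the isopropyl member, N6 bears the central carbon of an isopropyl group. In the 4-acetylphenyl member, N6 bears a carbon of a phenyl ring, and the acetyl group stands on the ring position opposite that carbon. One product is ethylene, built from C1 and C3. The other is an isocyanate, built from N6 and C4 with its oxygen, and it keeps the group on N6.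

Gaps of 1.0 kcal/mol or less are left uncalled; both media use one set of geometries, optimised in the gas phase; the zero of both barriers is the reactant at its lowest located minimum; all barriers here are electronic energies from one level, B3LYP-D3(BJ)/def2-SVP.

In the gas phase one finds a barrier of 58.4 kcal/mol for the isopropyl member and of 58.5 kcal/mol for the 4-acetylphenyl member: 0.1 kcal/mol apart, and so too close to call.

In a conductor-like polarizable continuum model of acetonitrile the barrier is 60.1 kcal/mol for the isopropyl member and 58.6 kcal/mol for the 4-acetylphenyl member; between the two lies a gap of 1.5 kcal/mol, the 4-acetylphenyl member being the lower.

The barriers move by +1.7 kcal/mol for the isopropyl member and by +0.1 kcal/mol for the 4-acetylphenyl member between the gas phase and the conductor-like model of acetonitrile: the gap (the 4-acetylphenyl member's barrier less the isopropyl member's) goes from +0.1 kcal/mol to -1.5 kcal/mol and so moves by 1.6 kcal/mol.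

Across 41 counted pairs of 32 reactions in this class, a barrier's move has a median size of 0.7 kcal/mol, a gap's move one of 0.9 kcal/mol, and eight of ten gaps move by no more than 1.3 kcal/mol; where the gap is called in the gas phase, in 12 pairs, the order holds in the conductor-like model of acetonitrile in 12, turns in none and is too close to call in none; the class's count takes in this pair too.

With a further pair of the class in view, the gap in the conductor-like model of acetonitrile is estimated as the gap in the gas phase, plus or minus 1.3 kcal/mol in eight cases of ten; a single barrier moves no further here than a gap: 0.7 kcal/mol in the median against 0.9 kcal/mol; none of these numbers says how accurate the continuum model is.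

Here the gap moves by 1.6 kcal/mol, which is beyond the allowance of 1.3 kcal/mol; and an order that cannot be called in the gas phase is called in the conductor-like model of acetonitrile: the lower barrier is the 4-acetylphenyl member's.

How often such an estimate holds was counted on some computed cases of the class; for further cases it may hold less often.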